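Read the drawing outward from the reacting atoms: `C/[N:4]=[CH:7]/[CH:3]=[CH:6]\[O:8][C:5](=O)c1ccccc1Cl>>C[N:4](/[CH:7]=[CH:3]\[CH:6]=[O:8])[C:5](=O)c1ccccc1Cl`. N4 carries a methyl group and sits in a double bond to C7. C7 is joined to C3, C3 is double-bonded to C6, and C6 carries O8. O8 is the ester oxygen, bonded to the carbonyl carbon C5. C5 in turn carries a benzene ring with a chlorine on the ring carbon next to the point of attachment. Two things must happen at C5: N4-C5 forms and O8-C5 breaks. Along the chain, N4-C7 drops to a single bond, C7-C3 rises to a double bond, C3-C6 drops to a single bond and C6-O8 rises to a double bond, so the far end becomes an aldehyde. The step drawn here, read from left to right, is a 1,5-shift of an acyl group from oxygen to nitrogen.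

The forecaster pictured an addition of the nitrogen to C5, followed by loss of the oxygen. It reasoned that N4 would have to build a partly tetrahedral carbon at C5 before O8-C5 could weaken. It expected N4-C5 to change ahead of O8-C5. The path should then run in two stages, an addition-like one and an elimination-like one. The forecaster thought the chlorine would make C5 more electrophilic. It judged the imine nitrogen a moderate nucleophile and thought the cyclic arrangement would cost energy. A barrier of moderate height should result. Since the forming bond would need to come a good way, the transition state should be central.

Now for the calculation. Unless something else is named, an energy here is an electronic energy at B3LYP-D3(BJ)/def2-SVP in the gas phase, and a barrier is counted from the minimum at the reactant end of the path. By bond order is meant the Wiberg bond order in the IAO basis, by charge the IAO charge.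

The bonds to watch are N4-C5 and O8-C5. At 25% of the stretch of the path in which the bonds change the electronic energy at B3LYP-D3(BJ)/def2-SVP in the gas phase is 4.5 kcal/mol above the minimum at the reactant end of the path, with N4-C5 at 2.02 Å (bond order 0.30), O8-C5 at 1.45 Å (0.83).

How high is the climb? The calculation gives a 6.5 kcal/mol barrier in electronic energy above the minimum at the reactant end of the path at ωB97M-V/def2-TZVP//B3LYP-D3(BJ)/def2-SVP in the gas phase, beside a 5.2 kcal/mol barrier in electronic energy above the minimum at the reactant end of the path at B3LYP-D3(BJ)/def2-SVP in the gas phase. The blind forecast of 24.0 kcal/mol for the barrier in electronic energy above the minimum at the reactant end of the path at B3LYP-D3(BJ)/def2-SVP in the gas phase was 18.8 kcal/mol too high.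

Where does the transition state lie? The transition state comes at 31% of the stretch of the path in which the bonds change. The blind forecast that the transition state would be central does not hold: judged by how far the bond changes have come at the transition state, 31% on average (under 40% early, over 60% late), the transition state is early; the per cent of the stretch says where it lies on the way, which is another measure.

As for the sequence of N4-C5 and O8-C5, the blind forecast that N4-C5 would change before O8-C5 along the path stays open: the calculation does not settle it. The forecast that the path would run in two stages does not hold: the path runs in one stage.

The next place to look is C5, with N4 and O8 on either side of it. At 75% of the stretch of the path in which the bonds change the electronic energy at B3LYP-D3(BJ)/def2-SVP in the gas phase is 4.6 kcal/mol below the minimum at the reactant end of the path, with N4-C5 at 1.46 Å (bond order 0.91), O8-C5 at 2.27 Å (0.11). At 75% of that stretch the path is not yet at its end: the energy there lies 2.9 kcal/mol above the minimum at the product end of the path. The step comes out with a reaction energy of -7.5 kcal/mol in electronic energy between the minima at the two ends of the path at B3LYP-D3(BJ)/def2-SVP in the gas phase.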